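`C=[C:6](/[C:1](C)=[CH:5]/C)[N:3](C)N`

Note to self, reading the groups off the drawing: C5 bears a methyl group and one hydrogen, its neighbour C1 bears a methyl group, and N3 bears a methyl group and an amino group, in `C=[C:6](/[C:1](C)=[CH:5]/C)[N:3](C)N>>C=[C:6]1[C-:1](C)[C@@H:5](C)[N@@+:3]1(C)N`. The steps classed with this one are steps that start from one molecule, taken from a public data set and computed anew; they share one pattern of bonds with it: a carbon-nitrogen bond forms and a carbon-carbon double bond becomes a single bond. Membership goes by the changing bonds and by which of them share an atom, not by what else the molecule bears; the largest member has 10 non-hydrogen atoms. The reactant is one neutral open-chain molecule, a hydrazine with a diene on N3. The diene runs from a methylene end through C6 and C1 to C5, so C5 is its other terminus and C6, an inner diene carbon, is the atom tied to N3. N3 has three single bonds, to C6, to its methyl group and to the amino nitrogen, and carries no formal charge. In this step N3-C5 forms, and C1-C5 drops to a single bond. The product holds a new four-membered ring of one nitrogen and three carbons. N3 now carries a formal positive charge. C1 now carries a formal negative charge beside its methyl group. C5 is now a saturated carbon bearing its hydrogen and methyl group, and both C5 and N3 are drawn as stereocentres. The two opposite formal charges leave the product neutral overall. Barriers from the minimum at the reactant end of the path, in electronic energy, in the gas phase, on geometries optimised at B3LYP-D3(BJ)/def2-SVP. Between M06-2X/def2-TZVP and ωB97M-V/def2-TZVP this step's barrier moves by -1.0 kcal/mol: from 62.4 kcal/mol to 61.4 kcal/mol. The class's own record, 96 steps computed alike: a median move of -1.2 kcal/mol, eight of ten from -2.0 kcal/mol to 0.0 kcal/mol: this step lies inside that span. For a next step of this class computed alike: add the class's median to the barrier at M06-2X/def2-TZVP and allow for 1.2 kcal/mol: in eight of ten or more of these steps the sum lay that near the barrier at ωB97M-V/def2-TZVP. Two distances for this step: 1.0 kcal/mol between its barriers at M06-2X/def2-TZVP and at ωB97M-V/def2-TZVP as they stand, 0.2 kcal/mol once the median is added (61.2 kcal/mol): the latter is within the allowance. This step belongs to the 96 steps counted.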